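The forecaster saw the structures, the bonds that change, the level and the medium. It saw no number of the calculation, neither a length nor an energy. I start from the same place.

Here is the step as drawn: `C[C:5]1(C)[C:6](=O)[O:1][C@H:2]1c1ccc([N+](=O)[O-])cc1>>C[C:5](C)=[CH:2]c1ccc([N+](=O)[O-])cc1.O=[C:6]=[O:1]`. The step drawn here, read from left to right, is a loss of carbon dioxide from a beta-lactone ([2+2] cycloreversion to an alkene).

I read the drawing. The reactant holds a four-membered ring. Its atoms are C2, C5, C6 and O1. C2 carries a hydrogen and the nitrophenyl ring. C5 carries two methyl groups. C6 carries the carbonyl oxygen, and O1 links it to C2. Two ring bonds break: C5-C6 and C2-O1. The ring bonds that stay are C5-C2 and O1-C6. C5-C2 rises to a double bond in the alkene. O1-C6 rises to a double bond in carbon dioxide. Three questions wait: how long the breaking bonds get, where the transition state sits on the path, and how high the climb is.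

The forecaster reasoned that the aryl ring on C2 would stabilise developing positive or radical character at that carbon. It thought the nitro group would weaken that help somewhat. The forecaster reasoned that the two methyl groups on C5 would stabilise the other centre. The forecaster concluded that C2-O1 would be substantially broken at the transition state. The forecaster expected C5-C6 to be only moderately stretched. The forecaster reasoned that a product much lower in free energy would pull the transition state early. The forecaster judged that aryl and dialkyl substitution would lower the barrier relative to the parent. It guessed a free-energy barrier from that.

Now I turn to the calculation and take the bonds one at a time.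

I take C5-C6. The optimised structures have a C5-C6 distance of 1.53 Å at the reactant end of the path and a C5-C6 distance of 1.76 Å at the transition state. The forecast of 1.90 Å for C5-C6 is 0.14 Å longer than the calculated value and counts as a hit.

Then I take C2-O1. Here the calculation has a C2-O1 distance of 1.46 Å at the reactant end of the path and a C2-O1 distance of 2.19 Å at the transition state. For this bond, the forecast of 2.10 Å for C2-O1 is 0.09 Å shorter than the calculated value and counts as a hit.

The motion across the saddle point comes next. The saddle point has a single imaginary frequency of 813i cm-1. C5-C6 makes up 75% of the stretching of the two breaking bonds in the imaginary mode, and C2-O1 makes up 25% of the stretching of the two breaking bonds in the imaginary mode.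

How far has each bond come? The charges are IAO charges and the bond orders are of Wiberg's kind, in the IAO basis, at B3LYP-D3(BJ)/def2-SVP. At the saddle point I find a bond order of 0.57 for C5-C6 at the transition state and a bond order of 0.18 for C2-O1. The ring bonds that stay carry a bond order of 1.20 for C5-C2 and a bond order of 1.48 for O1-C6. C5-C6 has covered 37% of the way to its product bond order, and C2-O1 has covered 80% of the way to its product bond order. On average the two breaking bonds stand at 58% of their change in bond order. Along the path C2-O1 changes before C5-C6, and the path has a single stage. On the place of the saddle point along the path, the blind forecast that the transition state would be early does not hold: the transition state is central.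

Now the energy. The level is ωB97M-V/def2-TZVP//B3LYP-D3(BJ)/def2-SVP in the gas phase and the energies are given in free energy (low modes after Grimme, 1 atm), unless something else is named; a barrier is counted from the minimum at the reactant end of the path. Over the whole step the calculation gives a reaction energy of -17.6 kcal/mol in free energy (low modes after Grimme, 1 atm) between the minima at the two ends of the path at ωB97M-V/def2-TZVP//B3LYP-D3(BJ)/def2-SVP in the gas phase.

I want the climb itself. On the geometries optimised at B3LYP-D3(BJ)/def2-SVP, the saddle point's and those of the minima on both sides, the barrier in free energy (low modes after Grimme, 1 atm) above the minimum at the reactant end of the path in the gas phase comes to 36.0 kcal/mol at B3LYP-D3(BJ)/def2-SVP, 43.2 kcal/mol at M06-2X/def2-TZVP, 41.4 kcal/mol at PBE0-D3(BJ)/def2-SVP, 39.0 kcal/mol at PBE0-D3(BJ)/def2-TZVP and 42.6 kcal/mol at ωB97M-V/def2-TZVP. The blind forecast of 36.0 kcal/mol for the barrier in free energy (low modes after Grimme, 1 atm) above the minimum at the reactant end of the path at ωB97M-V/def2-TZVP//B3LYP-D3(BJ)/def2-SVP in the gas phase lies 6.6 kcal/mol under the calculated value.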